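`C[CH:4]=[C:1]=O.c1csc([CH:3]=[O:9])c1>>C[C@@H:4]1[C:1](=O)[O:9][C@@H:3]1c1cccs1`

`O=[C:1]=[CH:4]Br.c1csc([CH:3]=[O:9])c1>>O=[C:1]1[C@@H:4](Br)[C@@H:3](c2cccs2)[O:9]1`

Each of the two reactions drawn here, read from left to right, is a [2+2] cycloaddition of a ketene with a carbonyl compound to a beta-lactone.

The methyl member and the bromo member differ in one group: C4 of the ketene carries a methyl group in the methyl member and a bromine atom in the bromo member. Beside that group, C4 bears one hydrogen atom and is double-bonded to C1, the central ketene carbon, which also carries the ketene oxygen. Both members share the second molecule, a thiophene carbaldehyde. Its formyl carbon, C3, is attached to the ring carbon next to sulfur and is double-bonded to O9. In each reaction, two bonds form, C4-C3 and C1-O9, and no bond breaks as drawn. C4-C1 drops to a single bond, and C3-O9 drops to a single bond. The changed group thus sits directly on a reacting atom: C4 is one end of the new C4-C3 bond. Each product contains a four-membered lactone ring. That ring runs through C1, C4, C3 and O9, with the thienyl group on C3 and the ketene oxygen kept as the carbonyl oxygen on C1. C4 bears methyl in the product of the methyl member and bromine in that of the bromo member. C3 and C4 are drawn as stereocentres.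

Either member's barrier starts from the separated molecules; the barriers are told in electronic energy, in the gas phase; one set of geometries, from B3LYP-D3(BJ)/def2-SVP, serves both levels; gaps of 1.0 kcal/mol or less are left uncalled.

At B3LYP-D3(BJ)/def2-SVP, the methyl member has a barrier of 17.7 kcal/mol and the bromo member one of 13.0 kcal/mol; the bromo member's is the lower by 4.7 kcal/mol.

The barriers at ωB97M-V/def2-TZVP are 25.3 kcal/mol for the methyl member and 20.6 kcal/mol for the bromo member, a gap of 4.7 kcal/mol with the bromo member as the lower.

The change from B3LYP-D3(BJ)/def2-SVP to ωB97M-V/def2-TZVP moves the methyl member's barrier by +7.6 kcal/mol and the bromo member's by +7.6 kcal/mol: taken as the bromo member's barrier less the methyl member's, the gap is -4.7 kcal/mol before the change and after, no move to the tenth.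

For the 461 pairs counted in this class, which 357 reactions make up, a gap moves by 0.7 kcal/mol in the median where a barrier moves by 4.7 kcal/mol (sizes alone), and by 1.5 kcal/mol or less in eight pairs of ten; where the gap is called at B3LYP-D3(BJ)/def2-SVP, in 338 pairs, the order holds at ωB97M-V/def2-TZVP in 306, turns in 4 and is too close to call in 28; this pair is one of those counted.

When a further pair of the class is taken up, take the gap at B3LYP-D3(BJ)/def2-SVP as the estimate of the gap at ωB97M-V/def2-TZVP, usually to within 1.5 kcal/mol; against a gap's 0.7 kcal/mol, a barrier's own median move is 4.7 kcal/mol: twice as much or more; how true either level is lies outside these numbers.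

Worked on this pair: a move of 0.0 kcal/mol, within the 1.5 kcal/mol that eight of ten keep; and the order stands: the lower barrier is the bromo member's at B3LYP-D3(BJ)/def2-SVP and at ωB97M-V/def2-TZVP.

How often such an estimate holds was counted on some computed cases of the class; for further cases it may hold less often.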